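`O=[S@:2]1[CH2:5][CH:3]=[CH:7][C@@H:9](c2ccc(C(F)(F)F)cc2)[O:6]1`

Keep two bonds in view, C5-S2 and C9-O6, as you read this reaction: `O=[S@:2]1[CH2:5][CH:3]=[CH:7][C@@H:9](c2ccc(C(F)(F)F)cc2)[O:6]1>>O=[S:2]=[O:6].FC(F)(F)c1ccc(/[CH:9]=[CH:7]/[CH:3]=[CH2:5])cc1`. The step drawn here, read from left to right, is a retro-hetero-Diels-Alder loss of sulfur dioxide from a sultine to a diene.

What are you looking at on the left? The reactant `O=[S@:2]1[CH2:5][CH:3]=[CH:7][C@@H:9](c2ccc(C(F)(F)F)cc2)[O:6]1` is a ring of six atoms, and going round it you meet S2, C5, C3, C7, C9 and O6. S2 is bonded to C5 and to O6, and it also bears an oxygen outside the ring, drawn with a double bond. That outer oxygen carries no label, and it stays on S2. C5 is a methylene end, bonded to S2 and C3. C3 and C7 are the two carbons of the ring's one carbon-carbon double bond, and each bears one hydrogen. What sits at C9? It bears one hydrogen and a phenyl ring with a trifluoromethyl group in the para position, and it is bonded to C7 and O6. S2 and C9 are both drawn as stereocentres.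

And which bonds change? C5-S2 breaks, and C9-O6 breaks. C3-C7 drops to a single bond. C5-C3 rises to a double bond, C7-C9 rises to a double bond, and O6-S2 rises to a double bond.

What is new on the right? Two molecules now stand there: `O=[S:2]=[O:6]`, in which S2 bears two doubly bonded oxygens, one of them O6, and the open-chain diene `[CH2:5]=[CH:3]/[CH:7]=[CH:9]/c1ccc(C(F)(F)F)cc1`, with its C7-C9 double bond drawn trans.

Geometries from B3LYP-D3(BJ)/def2-SVP; on them electronic energies in the gas phase, barriers from the reactant at its lowest located minimum. The barrier of this step: 16.9 kcal/mol at B3LYP-D3(BJ)/def2-SVP; 20.5 kcal/mol at ωB97M-V/def2-TZVP; the move, +3.6 kcal/mol. In its class, 82 steps computed alike, the same change comes to +5.3 kcal/mol in the median and to between +3.5 kcal/mol and +8.0 kcal/mol in eight of ten: this step lies inside that span. A next step of this class computed alike: its barrier at B3LYP-D3(BJ)/def2-SVP plus the class's median, give or take 2.7 kcal/mol, is what to expect at ωB97M-V/def2-TZVP: it held in eight of ten or more of these steps. For this step too the sum came within the allowance: 22.2 kcal/mol, 1.7 kcal/mol from its barrier at ωB97M-V/def2-TZVP; without the median added the miss is 3.6 kcal/mol; this step is itself among the 82 steps counted.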